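Which bonds have to be made and broken in `FC(F)(F)[C:1](=[CH2:6])[N-:3][N+:4]#[C:2]c1ccccc1>>FC(F)(F)[C:1]1=[N:3][N:4]=[C:2](c2ccccc2)[CH2:6]1`? One bond has to be made, C2-C6, and it is the one new connection between atoms. N3-C1 rises to a double bond. C1-C6 drops to a single bond. C2-N4 goes from the triple bond drawn in the reactant to the double bond drawn in the product. No pair of bonded atoms comes apart, so no bond breaks as drawn.

The step drawn here, read from left to right, is a 1,5-electrocyclisation of an N-vinyl nitrile imine.

What is the reactant? It is `[CH2:6]=[C:1]([N-:3][N+:4]#[C:2]c1ccccc1)C(F)(F)F`, a single open molecule, and its reacting atoms make a chain of five that runs C6, C1, N3, N4, C2. C6 is a methylene end, doubly bound to C1. N3 carries a formal negative charge and N4 a formal positive charge, and the two cancel. C2 is triply bound to N4 and stands at the other end of the chain.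

What does the product look like? It is `FC(F)(F)[C:1]1=[N:3][N:4]=[C:2](c2ccccc2)[CH2:6]1`, a five-membered ring. Going round it, one meets C1, N3, N4, C2 and C6. It has two carbon-nitrogen double bonds, and a methylene group stands between the two ring carbons that carry them. It bears no formal charges.

What sits on the reacting atoms? C1 carries the trifluoromethyl group, in the reactant and in the product. C2 carries the phenyl group, also on both sides. C6 carries its two hydrogens on both sides, and no hydrogen moves in this step. N3 and N4 carry no group at all: each is bound to the other, and to one carbon of the chain.

How does each carbon's count of neighbours change? C1 has the same three neighbours on both sides: the trifluoromethyl carbon, C6 and N3. Its double bond simply passes from one neighbour to another. C2 goes from two neighbours to three, and C6 gains C2 as a neighbour. The bond between the two nitrogens is drawn single on both sides. One molecule goes in, one molecule comes out, and they are made of the same atoms.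

How far has C2-C6 come at the saddle point of this step, and where does that place the step among its like?

A bond's progress is the share made of its change in Wiberg bond order from end to end of the path; the energies, electronic, in the gas phase, at B3LYP-D3(BJ)/def2-SVP, count from the minimum at the reactant end of the path. 19.2 kcal/mol is the barrier, -36.5 kcal/mol the reaction energy. The saddle point in numbers: C2-C6 2.38 Å (bond order 0.34).

At the saddle point the forming bond has come 29% of its way; its class, 104 steps computed alike, has a median of 26%, with eight of ten from 25% to 28%: this step lies at the upper edge of that span, within a point of its end. Halved at the median of their reaction energies, -39.9 kcal/mol, these steps show a median of 26% at the saddle points of the more downhill half and of 27% in the other half: within a point of each other: in this class the two halves do not part; this step is of the less downhill half. Three classes, computed alike and ordered by their median reaction energies, each with that median and, behind it, the median of how far the bonds have come at its saddle points: this step's class, 104 steps: -39.9 kcal/mol, 26%; a [3,3]-sigmatropic rearrangement of an allylic imidate to an amide (the Overman type), 97 steps: -19.2 kcal/mol, 45%; a Chugaev elimination, 110 steps: +5.0 kcal/mol, 46%. In this step's class the bonds have come within 2 points of the class's median in eight of ten or more of the steps: so much to allow for on a next step of the class. This step's reaction energy is better taken from ωB97M-V/def2-TZVP, which on the same geometries gives -47.4 kcal/mol. At ωB97M-V/def2-TZVP the median reaction energy for this step's class would be about -51 kcal/mol in place of -39.9 kcal/mol.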